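How high is the barrier of `C[C:6](=[O:12])[OH:13].C[C:1](=[CH2:8])[CH:10]([OH:9])[NH2:11]>>C[C:6]([O:12][CH2:8][CH:1](C)[CH:10]=[O:9])=[O:13].[NH3:11]`, and what does its transition state look like?

On sight of the two structures the forecaster thought that the loop of bond changes would be very large. It reasoned that H9 would have to travel from an oxygen to a carbon, a poorly matched overlap for a cyclic transition state. The forecaster argued that lining up so wide a cycle would be a burden at the transition state, and it concluded with a figure for the barrier. For C8-O12 the forecaster expected a bond partly made but still long, since addition of an oxygen to an alkene terminus should go through an extended contact. The breaking O9-H9 bond should be clearly stretched, because a hydrogen passing to carbon would have to stand roughly midway. With the heavy-atom bonds partly formed and the hydrogen midway, the forecaster pictured a transition state in a central place on the path.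

Now let us go through the calculation patiently, beginning again from the drawing. Partner A is `[CH2:8]=[C:1](C)[CH:10]([NH2:11])[OH:9]`, which bears C1, H9, C8, O9, C10 and N11, and partner B is `C[C:6](=[O:12])[OH:13]`, which bears C6, H13, O12 and O13. In partner A, C1 carries a methyl group and is doubly bonded to the methylene end C8, while C10 carries the hydroxyl oxygen O9 and the amino nitrogen N11. In partner B, C6 carries a methyl group, the doubly bonded O12 and the hydroxyl oxygen O13 with its hydrogen H13. Three bonds form as drawn, C1-H9, N11-H13 and C8-O12, and three break, O9-H9, C10-N11 and O13-H13. C10-O9 and C6-O13 rise to double bonds, and C6-O12 and C1-C8 drop to single bonds.

The optimised saddle point carries a single imaginary frequency of 1644i cm-1. Two bonds share that motion: of the stretching of the several forming and breaking bonds in the imaginary mode, O9-H9 makes up 57%; of the stretching of the several forming and breaking bonds in the imaginary mode, C1-H9 makes up 43%.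

Take the new carbon-oxygen contact. The optimised structure has C8-O12 measuring 1.44 Å at the product end of the path set against C8-O12 measuring 1.53 Å at the transition state. The forecast of 1.90 Å for C8-O12 was 0.37 Å too long.

Now the hydroxyl hydrogen H9. The path starts with O9-H9 measuring 0.97 Å at the reactant end of the path and reaches O9-H9 measuring 1.27 Å at the transition state. The forecast of 1.30 Å for O9-H9 was 0.03 Å too long, which counts as a hit.

The hydrogen H13 of the acid starts in O13-H13 measuring 1.01 Å at the reactant end of the path. At the saddle point the structure has O13-H13 measuring 1.65 Å at the transition state and N11-H13 measuring 1.05 Å. The nitrogen is still attached there, with C10-N11 measuring 1.58 Å.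

To say how far each bond has come, we need a scale: by bond order is meant the Wiberg bond order in the IAO basis, by charge the IAO charge, at B3LYP-D3(BJ)/def2-SVP. On that scale, C8-O12 has covered 85% of the way to its product bond order at the transition state, and O13-H13 has covered 83% of the way to its product bond order. For the hydrogen on its way to carbon, C1-H9 has covered 49% of the way to its product bond order, and O9-H9 has covered 53% of the way to its product bond order. The departing nitrogen gives one further figure: C10-N11 has covered 24% of the way to its product bond order. Over the whole set, the several forming and breaking bonds have made 62% of their change in bond order on average. The blind forecast that the transition state would be central does not hold: the saddle point is late.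

Then comes the sequence. The path runs in two stages through a single transition state, with no minimum between them. Along the path C8-O12 changes before O9-H9, and along the path O9-H9 changes before C10-N11. Along the path O9-H9 and C1-H9 change together.

Look also at the atoms of the alkene. At C8 the path starts with C8 with a charge of -0.31 e at the reactant end of the path and reaches C8 with a charge of -0.07 e at the transition state. The inner carbon has C1 with a charge of 0.00 e at the reactant end of the path and then C1 with a charge of -0.30 e at the transition state.

What remains is the height of the climb, and here a convention comes in. What follows is electronic energy at ωB97M-V/def2-TZVP on geometries from B3LYP-D3(BJ)/def2-SVP in the gas phase wherever nothing else is named, with each barrier counted from the complex of the two partners. Both molecules pay for the geometry of the saddle point: the electronic distortion energy of partner B at B3LYP-D3(BJ)/def2-SVP in the gas phase, 98.6 kcal/mol, is larger than that of partner A, 89.1 kcal/mol. In return comes an electronic interaction energy of -140.9 kcal/mol between the two distorted partners at the transition state at B3LYP-D3(BJ)/def2-SVP in the gas phase. For the step as a whole there is a reaction energy in electronic energy between the minima at the two ends of the path at ωB97M-V/def2-TZVP//B3LYP-D3(BJ)/def2-SVP in the gas phase that comes to 3.3 kcal/mol. As for the climb itself, on the geometries optimised at B3LYP-D3(BJ)/def2-SVP, the saddle point's and those of the minima on both sides, the barrier in electronic energy above the complex of the two partners in the gas phase comes to 64.2 kcal/mol at B3LYP-D3(BJ)/def2-SVP, 67.0 kcal/mol at M06-2X/def2-TZVP and 65.7 kcal/mol at ωB97M-V/def2-TZVP. The blind forecast of 42.0 kcal/mol for the barrier in electronic energy above the complex of the two partners at ωB97M-V/def2-TZVP//B3LYP-D3(BJ)/def2-SVP in the gas phase was 23.7 kcal/mol too low.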